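`N#CC[C:4]#[N+:5][S-:9].C[C:1](C)=[CH:7]c1ncco1`

On one side of this step stands a chain of three atoms, C4, N5 and S9, with a formal plus charge on N5 and a formal minus charge on S9. C4 carries a methylene group, and that methylene bears a cyano group. On the other side stands an alkene: C1 carries two methyl groups, while C7 carries one hydrogen and an oxazole ring, attached through the ring carbon between nitrogen and oxygen. The step as drawn is `N#CC[C:4]#[N+:5][S-:9].C[C:1](C)=[CH:7]c1ncco1>>C[C:1]1(C)[C:4](CC#N)=[N:5][S:9][C@@H:7]1c1ncco1`. As drawn, from left to right, this step is a 1,3-dipolar cycloaddition of a nitrile sulfide to an alkene. Two bonds form, C4-C1 and S9-C7. C1-C7 drops to a single bond, and C4-N5 drops to a double bond. The drawn product holds a new five-membered ring with one nitrogen and one sulfur in it, and the oxazole ring and the cyano group stay as drawn.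

How high is the saddle point on the way to this ring? And what does the word barrier refer to, when one saddle point can be quoted in several kinds of energy? For the reference point, the level is ωB97M-V/def2-TZVP//B3LYP-D3(BJ)/def2-SVP in the gas phase and the energies are given in electronic energy, unless something else is named; a barrier is counted from the separated molecules. The bare starting value is a barrier of 9.1 kcal/mol in electronic energy above the separated molecules at ωB97M-V/def2-TZVP//B3LYP-D3(BJ)/def2-SVP in the gas phase. With the zero-point term included, the step has a barrier of 10.2 kcal/mol in electronic energy with zero-point energy above the separated molecules at ωB97M-V/def2-TZVP//B3LYP-D3(BJ)/def2-SVP in the gas phase. As a shift at the geometry level, going from electronic energy to electronic energy with zero-point energy at B3LYP-D3(BJ)/def2-SVP in the gas phase raises the barrier, counted from the separated molecules, by 1.1 kcal/mol. The next kind of energy is the enthalpy, where the calculation finds a barrier of 9.7 kcal/mol in enthalpy above the separated molecules at ωB97M-V/def2-TZVP//B3LYP-D3(BJ)/def2-SVP in the gas phase. Stated as a shift, going from electronic energy to enthalpy at B3LYP-D3(BJ)/def2-SVP in the gas phase moves the barrier, counted from the separated molecules, by 0.6 kcal/mol, which counts as about the same.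

The free energy of activation is the difference in Gibbs free energy between the transition state and the starting molecules in their chosen standard state, the quantity that enters a rate expression. With harmonic vibrations, the saddle point stands at a barrier of 24.0 kcal/mol in free energy (harmonic, 1 atm) above the separated molecules at ωB97M-V/def2-TZVP//B3LYP-D3(BJ)/def2-SVP in the gas phase. Going from electronic energy to free energy (harmonic, 1 atm) at B3LYP-D3(BJ)/def2-SVP in the gas phase raises the barrier, counted from the separated molecules, by 14.9 kcal/mol. The treatment of the low modes comes next, and it gives a barrier of 24.7 kcal/mol in free energy (low modes after Grimme, 1 atm) above the separated molecules at ωB97M-V/def2-TZVP//B3LYP-D3(BJ)/def2-SVP in the gas phase. Going from electronic energy to free energy (low modes after Grimme, 1 atm) at B3LYP-D3(BJ)/def2-SVP in the gas phase raises the barrier, counted from the separated molecules, by 15.6 kcal/mol. The last choice is the standard state. The harmonic treatment then gives a barrier of 22.1 kcal/mol in free energy (harmonic, 1 M) above the separated molecules at ωB97M-V/def2-TZVP//B3LYP-D3(BJ)/def2-SVP in the gas phase. Going from electronic energy to free energy (harmonic, 1 M) at B3LYP-D3(BJ)/def2-SVP in the gas phase raises the barrier, counted from the separated molecules, by 13.0 kcal/mol. With the low modes treated as before, the step has a barrier of 22.8 kcal/mol in free energy (low modes after Grimme, 1 M) above the separated molecules at ωB97M-V/def2-TZVP//B3LYP-D3(BJ)/def2-SVP in the gas phase. Going from electronic energy to free energy (low modes after Grimme, 1 M) at B3LYP-D3(BJ)/def2-SVP in the gas phase raises the barrier, counted from the separated molecules, by 13.7 kcal/mol.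

The step has a -42.6 kcal/mol reaction energy in electronic energy between the minima at the two ends of the path at ωB97M-V/def2-TZVP//B3LYP-D3(BJ)/def2-SVP in the gas phase. The same path has a -30.1 kcal/mol reaction energy in electronic energy between the minima at the two ends of the path at B3LYP-D3(BJ)/def2-SVP in the gas phase.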